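I look at the reactant, `C[CH2:6][NH:3][C:5](C)(C)[NH:1]N`, and read what sits where. C5 carries two methyl groups and two nitrogen atoms, N3 and N1. N3 bears a hydrogen and the ethyl group, whose methylene carbon is C6. N1 bears a hydrogen and an amino group.

Now the products, `C[C:5](C)=[NH:3]` and `C[CH2:6][NH:1]N`. I compare them with the reactant, bond by bond. C6-N1 forms. C6-N3 breaks. C5-N1 breaks. C5-N3 rises to a double bond. So the ethyl group changes its nitrogen, and one molecule becomes two. The four atoms C6, N3, C5 and N1 make a ring of four at the saddle point. I commit to that picture.

What would one expect without numbers? The forecaster reasoned that a saturated carbon handed between two nitrogens in a small ring should be costly. It reasoned that the migrating carbon would be partly bonded to both nitrogens with poor overlap, and that nothing would compensate for this. The forecaster thought that the methyl groups on C5 and the lone pair on N3 would support a positive C5 as C5-N1 stretches, so it expected C5-N1 to be further along than C6-N1. It expected C5-N1 to be strongly stretched at the saddle point, and it expected C6-N1 to be still long there.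

Now the geometry. For the ring distances the calculation gives 2.11 Å for C6-N1 and 2.36 Å for C6-N3 and 1.55 Å for C5-N1 at the transition state. On the new bond to the ethyl carbon: the forecast of 2.15 Å for C6-N1 is 0.04 Å longer than the calculated value and counts as a hit. On the bond at the aminal carbon: the forecast of 2.05 Å for C5-N1 is 0.50 Å longer than the calculated value.

Distances alone do not tell me how far each bond has changed. I need bond orders, and I fix what they mean: charges are IAO charges and bond orders are Wiberg bond orders in the IAO basis, at B3LYP-D3(BJ)/def2-SVP on the data set's geometries. The ethyl carbon is what I ask about now. The calculation shows C6-N1 with a bond order of 0.42 at the transition state and C6-N3 with a bond order of 0.42. On the other side of the ring it shows C5-N1 with a bond order of 0.83 and C5-N3 with a bond order of 1.14.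

How far has each bond come? For the ethyl transfer: C6-N1 stands at 41% of its change in bond order, and C6-N3 stands at 59% of its change in bond order. For the cleavage at C5: C5-N1 stands at 14% of its change in bond order. On these two bonds to N1: the blind forecast that C5-N1 would be further along than C6-N1 at the transition state does not hold: at the transition state, C6-N1 is further along than C5-N1. On the whole ring: on average the three forming and breaking bonds stand at 38% of their change in bond order at the transition state, and this is an early transition state.

Where does the charge sit in this ring? The calculation puts a charge of -0.65 e on N3 at the transition state and a charge of 0.24 e on C5. The migrating carbon has a charge of -0.13 e on C6.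

Only now do I ask how high the barrier is. The convention comes before any energy: barriers are counted from the reactant as the data set optimised it on its own; unless something else is named they are given in electronic energy, in the gas phase, at B3LYP-D3/TZVP. The saddle point and the energies, at B3LYP-D3/TZVP, come from the RGD1 data set, which assigned the saddle point to this reaction with a trained classifier and reports no path followed from it at a DFT level; ours, on the data set's geometries, are the bond orders and charges, at B3LYP-D3(BJ)/def2-SVP. The calculation gives a barrier of 81.5 kcal/mol in electronic energy at B3LYP-D3/TZVP in the gas phase (above the reactant as the data set optimised it on its own). On the height: the blind forecast of 55.0 kcal/mol for the barrier in electronic energy at B3LYP-D3/TZVP in the gas phase (above the reactant as the data set optimised it on its own) lies 26.5 kcal/mol under the calculated value.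

How do the two sides compare? The calculation gives a reaction energy in electronic energy at B3LYP-D3/TZVP in the gas phase (between the molecules of the two sides, each as the data set optimised it on its own) that comes to 10.8 kcal/mol. For the way back, imine plus ethylhydrazine, it gives a 70.7 kcal/mol reverse barrier in electronic energy at B3LYP-D3/TZVP in the gas phase (above the separate products, each as the data set optimised it on its own).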